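Let us start with what you can read off the two drawings. The diene `C=CC(=C)Cl`, with labels `Cl[C:6]([CH:2]=[CH2:7])=[CH2:9]`, is a chain of four carbon atoms, C7, C2, C6 and C9. Which of them carries something other than hydrogen? Only C6, an inner atom, which bears the chlorine; C7 and C9 are methylene ends. The other molecule, `CO/C=C/C#N`, with labels `CO/[CH:3]=[CH:1]/C#N`, has one reacting double bond, C1-C3. What sits on it? A cyano group on C1 and a methoxy group on C3, one at each end.

Now look at the product, `CO[C@@H:3]1[CH2:9][C:6](Cl)=[CH:2][CH2:7][C@H:1]1C#N`. The bond C7-C1 forms and the bond C9-C3 forms, so a ring of six carbon atoms closes. C7-C2 drops to a single bond, C6-C9 drops to a single bond, and C1-C3 drops to a single bond. C2-C6 rises to a double bond, with the chlorine still on C6. You see that the methoxy carbon is joined to the methylene end next to the chlorine-bearing atom, and the cyano carbon to the other end.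

What does the saddle point look like? In the optimised structure the reacting atoms form a ring of six atoms, and the arrangement is exo. That structure, and the minima on both sides of it, were optimised at B3LYP-D3(BJ)/def2-SVP in the gas phase; every other level named below is a single point on those structures.

Two questions are open, then. How high is the barrier at the level that gave the structures? And how does the number differ when you ask another level about the same structures?

You need a convention for the energies: what follows is electronic energy at B3LYP-D3(BJ)/def2-SVP in the gas phase wherever nothing else is named, with each barrier counted from the separated molecules. For this cycloaddition you get a 19.6 kcal/mol barrier in electronic energy above the separated molecules at B3LYP-D3(BJ)/def2-SVP in the gas phase. On the far side of the saddle point the same calculation has a reaction energy in electronic energy between the separate, relaxed molecules of the two sides at B3LYP-D3(BJ)/def2-SVP in the gas phase that comes to -39.3 kcal/mol.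

Keep the basis set and take away the correction term in the name. The single points yield a 30.0 kcal/mol barrier in electronic energy above the separated molecules at B3LYP/def2-SVP//B3LYP-D3(BJ)/def2-SVP in the gas phase. As for the shift, in electronic energy in the gas phase, the change from B3LYP-D3(BJ)/def2-SVP to B3LYP/def2-SVP//B3LYP-D3(BJ)/def2-SVP raises the barrier, counted from the separated molecules, by 10.4 kcal/mol.

Next, put the correction back and change the basis set. Here the answer is a 23.2 kcal/mol barrier in electronic energy above the separated molecules at B3LYP-D3(BJ)/def2-TZVP//B3LYP-D3(BJ)/def2-SVP in the gas phase. Set beside the starting value, in electronic energy in the gas phase, the change from B3LYP-D3(BJ)/def2-SVP to B3LYP-D3(BJ)/def2-TZVP//B3LYP-D3(BJ)/def2-SVP raises the barrier, counted from the separated molecules, by 3.6 kcal/mol.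

And the last name on our list? It comes out with a 20.1 kcal/mol barrier in electronic energy above the separated molecules at PBE0-D3(BJ)/def2-TZVP//B3LYP-D3(BJ)/def2-SVP in the gas phase. For the shift, in electronic energy in the gas phase, the change from B3LYP-D3(BJ)/def2-SVP to PBE0-D3(BJ)/def2-TZVP//B3LYP-D3(BJ)/def2-SVP moves the barrier, counted from the separated molecules, by 0.5 kcal/mol, which counts as about the same.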